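The bonds you have to make and break in `[H]/N=[C:3](\N=C)[C:1](=[O:8])[CH:7](C)C>>[O+:8]#[C-:1].[H]/N=[C:3](\N=C)[CH:7](C)C` are these: C7-C3 forms, C7-C1 and C1-C3 break. A carbon-carbon bond forms, two carbon-carbon bonds break and a carbon-oxygen double bond becomes a triple bond: this pattern the step shares with the other members of its class, steps that start from one molecule, all from two public data sets, all recomputed alike. For the class it counts which bonds change and which of them share an atom, nothing else in the molecule; no member has more than 10 non-hydrogen atoms.

What do you have at the start? One ketone: C1 carries the double bond to O8 and stands between two carbons, C3 and C7. What sits on C3? Besides C1, it has a double bond to a nitrogen that bears one hydrogen, and a single bond to a second nitrogen, which is doubly bonded to a terminal methylene carbon. And on C7? You find one hydrogen and two methyl groups. That is an isopropyl group, attached through C7. What do the reacting atoms look like at the saddle point? C1, C3 and C7 form a three-membered ring there, and O8 lies outside that ring. Two molecules come out of the step. One is carbon monoxide, in which C1-O8 rises to a triple bond, drawn with a negative charge on C1 and a positive charge on O8. In the other, the new bond C7-C3 puts the isopropyl group directly on C3.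

Counted from the minimum at the reactant end of the path: electronic energies, gas phase, geometries from B3LYP-D3(BJ)/def2-SVP throughout. From B3LYP/def2-SVP to B3LYP-D3(BJ)/def2-SVP this step's barrier goes from 81.8 kcal/mol to 80.1 kcal/mol: by -1.7 kcal/mol. That move has a median of -0.8 kcal/mol in its class (37 steps computed alike) and runs from -1.5 kcal/mol to 0.0 kcal/mol in eight of ten: this step lies under the lower end of that span. For a next step computed alike expect the barrier at B3LYP-D3(BJ)/def2-SVP within 0.8 kcal/mol of its barrier at B3LYP/def2-SVP plus the class's median: the sum lay that near in eight of ten or more of the steps counted. With nothing added this step's barriers at B3LYP/def2-SVP and at B3LYP-D3(BJ)/def2-SVP lie 1.7 kcal/mol apart; with the median added the sum reads 81.0 kcal/mol and misses by 0.9 kcal/mol: outside the allowance. This step is one of the 37 steps counted.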